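The reaction as drawn is `[CH:8]#[N+:2][CH2-:5].FC[C:1]#[CH:9]>>FC[C:1]1=[CH:9][CH:8]=[N:2][CH2:5]1`, and the groups at its reacting atoms can be read straight from that line. The nitrile ylide `[CH:8]#[N+:2][CH2-:5]` is a chain of three heavy atoms: C8 carries one hydrogen and is joined by a triple bond to N2, N2 bears the formal positive charge, and N2 is joined by a single bond to C5, a methylene end with two hydrogens and the formal negative charge. The alkyne `FC[C:1]#[CH:9]` has a terminal carbon, C9, that carries one hydrogen, and an inner carbon, C1, that carries a fluoromethyl group. As drawn, from left to right, this step is a 1,3-dipolar cycloaddition of a nitrile ylide to an alkyne.

The fluoromethyl group on C1 is the one substituent other than hydrogen on any of the four carbon atoms C8, C5, C9 and C1. Its fluorine atom stands on the carbon attached to C1, one atom away from that reacting carbon. Two bonds form: C8-C9 joins the hydrogen-bearing end of the ylide to the terminal carbon of the alkyne, and C5-C1 joins the methylene end to the carbon that holds the fluoromethyl group. No bond is drawn as breaking. C9-C1 is triple in the alkyne and double in the product, and the carbon-nitrogen triple bond of the ylide appears in the product as a carbon-nitrogen double bond. The single bond between N2 and C5 is drawn alike on both sides. The product `FC[C:1]1=[CH:9][CH:8]=[N:2][CH2:5]1` is a five-membered ring of one nitrogen and four carbons. Going round it, C1 is doubly bonded to C9, C9 singly to C8, C8 doubly to N2, N2 singly to C5, and C5 singly to C1. C9 and C8 each keep their one hydrogen, and C5 keeps its two. The product carries no formal charges. The fluoromethyl group stays on C1, which in the ring stands between C9 and the methylene carbon C5.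

At B3LYP-D3(BJ)/def2-SVP in the gas phase: electronic energies, counted from the complex of the two partners; a bond's progress is the share made of its change in Wiberg bond order between the path's two ends. 7.3 kcal/mol up to the saddle point, -91.8 kcal/mol from end to end of the path. The saddle point has C8-C9 at 2.39 Å (bond order 0.23) and C5-C1 at 2.57 Å (bond order 0.18). The 207 steps of its class, computed alike, have a median of 19% for how far the two forming bonds have come at the saddle point, and eight of ten lie between 16% and 20%; here it is 19% on the mean: this step lies at that median. Of these steps the half with a reaction energy of -86.8 kcal/mol or under has its saddle points at a median of 18%, the other half at 19%: within a point of each other: in this class the two halves do not part; this step is of the more downhill half. Its class beside two others computed alike, in the order of their median reaction energies; each gives that median and the median of how far the bonds have come at the saddle points: this step's own class, 207 steps: -86.8 kcal/mol, 19%; 35 steps of the kind a haloboration of an alkyne, boron and the halogen adding to one side over four centres: -12.2 kcal/mol, 41%; 494 steps of the kind a retro-hetero-Diels-Alder loss of carbon dioxide from a 3,6-dihydro-2-pyranone to a diene: -0.4 kcal/mol, 53%. A next step of this step's class has 3 points to allow for around the class's median: eight of ten or more of its steps keep within that.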